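How far does the barrier of this silicon shift depend on the calculation behind it, and what can I carry over to a next step of the same kind?

Start with the groups on the reacting atoms, as the reaction is drawn: `C[SiH:8](C)[C:4](c1ccco1)=[O:6]>>C[SiH:8](C)[O:6][C:4]c1ccco1`. In the reactant, C4 is a carbonyl carbon. It carries O6 through a double bond, Si8 through a single bond, and a furan ring through the ring carbon next to the ring oxygen. Si8 bears two methyl groups and one hydrogen besides C4. O6 has C4 as its one neighbour. The step drawn here, read from left to right, is a 1,2-shift of silicon from carbon to oxygen in an acylsilane.

Now follow the bonds at these three atoms. Si8-C4 breaks, and Si8-O6 forms. C4-O6 drops to a single bond. In the product, O6 bridges Si8 and C4, Si8 keeps its methyl groups and hydrogen with O6 as its new partner, and C4 is drawn as a divalent carbon bearing O6 and the furan ring alone.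

Counted from the reactant at its lowest located minimum: electronic energies, gas phase, geometries from B3LYP-D3(BJ)/def2-SVP throughout. -6.9 kcal/mol: by so much this step's barrier moves from B3LYP-D3(BJ)/def2-SVP, 36.2 kcal/mol, to ωB97M-V/def2-TZVP, 29.3 kcal/mol. Eight of ten of the 87 steps of its class computed alike show a move between -7.7 kcal/mol and -6.7 kcal/mol, with a median of -7.0 kcal/mol: this step lies inside that span. What carries over to a next step computed alike is the barrier at B3LYP-D3(BJ)/def2-SVP plus the class's median, with an allowance of 0.7 kcal/mol, as an estimate of the barrier at ωB97M-V/def2-TZVP: of the steps counted, eight of ten or more bear that out. Left as it stands, this step's 36.2 kcal/mol at B3LYP-D3(BJ)/def2-SVP lies 6.9 kcal/mol from its barrier at ωB97M-V/def2-TZVP; adding the median gives 29.2 kcal/mol and leaves 0.1 kcal/mol: within the allowance. This step belongs to the 87 steps counted.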